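Student: How high is the barrier for this step, and how far does that number differ from one level of theory to the next?

Tutor: Begin with the bonds that have to be made, and keep the reaction as drawn in front of you: `O=[N+]([O-])c1cccc([C:1]#[N+:3][O-:2])c1.C[C:7]#[C:8]C>>C[c:7]1[c:1](-c2cccc([N+](=O)[O-])c2)[n:3][o:2][c:8]1C`. Two bonds form, C1-C7 and O2-C8. No atom leaves, and every atom of both molecules stands in the product. In the first reactant, C1 is bonded to N3 and N3 to O2, and C1 also bears the benzene ring with its nitro group. C1 and N3 are joined by a triple bond. In the second reactant, C7 and C8 are joined by a triple bond, and each of them bears a methyl group. Read across the drawing: C1 joins C7 and O2 joins C8, so the product has a ring of five atoms, namely C1, N3, O2, C8 and C7.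

As drawn, from left to right, this step is a 1,3-dipolar cycloaddition of a nitrile oxide to an alkyne.

At the saddle point of this step, the reacting atoms form a ring of five atoms. That saddle point and the minima on both sides were optimised at B3LYP-D3(BJ)/def2-SVP, and each other level you meet here is a single point on those structures. Two questions are open now. How high does the saddle point stand over the separated molecules? And how far does that number differ from level to level?

One convention comes before any energy: the level is B3LYP-D3(BJ)/def2-SVP in the gas phase, the energies are given in electronic energy and a barrier is counted from the separated molecules, unless something else is named.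

Take the shifts before the barriers, one level at a time. In electronic energy in the gas phase, the change from B3LYP-D3(BJ)/def2-SVP to M06-2X/6-31G(d)//B3LYP-D3(BJ)/def2-SVP raises the barrier, counted from the separated molecules, by 3.6 kcal/mol. For the remaining level, in electronic energy in the gas phase, the change from B3LYP-D3(BJ)/def2-SVP to ωB97X-D/6-311+G(d,p)//B3LYP-D3(BJ)/def2-SVP raises the barrier, counted from the separated molecules, by 4.3 kcal/mol.

With the shifts in hand, turn to the barriers themselves. One set of structures, the saddle point and the minima on both sides as optimised at B3LYP-D3(BJ)/def2-SVP, gives a barrier in electronic energy above the separated molecules in the gas phase of 12.8 kcal/mol at B3LYP-D3(BJ)/def2-SVP, 16.4 kcal/mol at M06-2X/6-31G(d) and 17.1 kcal/mol at ωB97X-D/6-311+G(d,p).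

One question remains, and it concerns the two ends of the path: how far down from the starting molecules does the product lie? The level of the geometry gives the step a -80.5 kcal/mol reaction energy at B3LYP-D3(BJ)/def2-SVP in the gas phase, in electronic energy, between the separate, relaxed molecules of the two sides. The first single point brings a -87.9 kcal/mol reaction energy at M06-2X/6-31G(d)//B3LYP-D3(BJ)/def2-SVP in the gas phase, in electronic energy, between the separate, relaxed molecules of the two sides. The remaining single point brings a -82.5 kcal/mol reaction energy at ωB97X-D/6-311+G(d,p)//B3LYP-D3(BJ)/def2-SVP in the gas phase, in electronic energy, between the separate, relaxed molecules of the two sides.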